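Student: When somebody quotes the barrier of this cycloaddition, which number is meant?

Tutor: Let us look at the molecules before any number. The diene `[CH2:7]=[CH:5]/[CH:1]=[CH:3]/c1ccco1` carries a furyl ring on C3, while its other end, C7, is a plain methylene end. The partner `O=C/[CH:6]=[CH:2]/Cl` has the aldehyde group on C6 and the chlorine on C2. In the product `O=C[C@@H:6]1[CH2:7][CH:5]=[CH:1][C@H:3](c2ccco2)[C@H:2]1Cl` two new bonds appear: C7-C6 forms and C3-C2 forms. C7-C5, C1-C3 and C6-C2 each drop to a single bond, and C5-C1 rises to a double bond. At the transition state the reacting atoms make a ring of six atoms, endo.

A forecaster who saw only these structures reasoned that the furyl ring would push electron density into the diene and that the aldehyde would pull it out of the partner. It thought that this orientation of the two would be the poorer regiochemical pairing and should cost something. For the reaction energy, the forecaster reasoned that trading two pi bonds for two sigma bonds should release energy, and that the lost conjugation with the furan and the aldehyde should take some of it back.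

Now a convention is needed: what follows is electronic energy at ωB97M-V/def2-TZVP on geometries from B3LYP-D3(BJ)/def2-SVP in the gas phase wherever nothing else is named, with each barrier counted from the separated molecules. For the saddle point the calculation gives a barrier in electronic energy above the separated molecules at ωB97M-V/def2-TZVP//B3LYP-D3(BJ)/def2-SVP in the gas phase that comes to 18.1 kcal/mol. On the climb: the blind forecast of 18.5 kcal/mol for the barrier in electronic energy above the separated molecules at ωB97M-V/def2-TZVP//B3LYP-D3(BJ)/def2-SVP in the gas phase came out 0.4 kcal/mol too high, which counts as a hit. The product side shows a reaction energy of -41.9 kcal/mol in electronic energy between the separate, relaxed molecules of the two sides at ωB97M-V/def2-TZVP//B3LYP-D3(BJ)/def2-SVP in the gas phase. The blind forecast of -33.0 kcal/mol for the reaction energy in electronic energy between the separate, relaxed molecules of the two sides at ωB97M-V/def2-TZVP//B3LYP-D3(BJ)/def2-SVP in the gas phase came out 8.9 kcal/mol too high.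

That is one number for the barrier, and the same saddle point has others. Change the kind of energy. With zero-point energy one finds a barrier in electronic energy with zero-point energy above the separated molecules at ωB97M-V/def2-TZVP//B3LYP-D3(BJ)/def2-SVP in the gas phase that comes to 19.9 kcal/mol. Next in line stands a barrier in enthalpy above the separated molecules at ωB97M-V/def2-TZVP//B3LYP-D3(BJ)/def2-SVP in the gas phase that comes to 19.0 kcal/mol. The free energy brings a barrier in free energy (harmonic, 1 atm) above the separated molecules at ωB97M-V/def2-TZVP//B3LYP-D3(BJ)/def2-SVP in the gas phase that comes to 33.6 kcal/mol. Soft vibrations can be handled differently: after Grimme, each vibration's entropy is placed between that of a harmonic oscillator and that of a free rotor, nearer the rotor the softer the vibration, while zero-point energy and enthalpy stay harmonic. Treated so, the step has a barrier in free energy (low modes after Grimme, 1 atm) above the separated molecules at ωB97M-V/def2-TZVP//B3LYP-D3(BJ)/def2-SVP in the gas phase that comes to 34.3 kcal/mol. With the other standard state it has a barrier in free energy (low modes after Grimme, 1 M) above the separated molecules at ωB97M-V/def2-TZVP//B3LYP-D3(BJ)/def2-SVP in the gas phase that comes to 32.4 kcal/mol.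

Last, change the starting point of the count. The two partners can form a complex, and from there the computed result is a barrier in electronic energy above the complex of the two partners at ωB97M-V/def2-TZVP//B3LYP-D3(BJ)/def2-SVP in the gas phase that comes to 19.8 kcal/mol. The free energy from that complex is a barrier in free energy (harmonic, 1 atm) above the complex of the two partners at ωB97M-V/def2-TZVP//B3LYP-D3(BJ)/def2-SVP in the gas phase that comes to 23.9 kcal/mol.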